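`F[C:2]1=[CH:11][CH2:4][CH2:13][CH:10]=[CH:8]1.[CH2:7]=[CH2:9]`

Notes to self: two bonds to make, H4-C7 and H13-C9, and two to break, H4-C4 and C13-H13, all in this one step: `F[C:2]1=[CH:11][CH2:4][CH2:13][CH:10]=[CH:8]1.[CH2:7]=[CH2:9]>>F[c:2]1[cH:11][cH:4][cH:13][cH:10][cH:8]1.[CH3:7][CH3:9]`. Start with the left side. `F[C:2]1=[CH:11][CH2:4][CH2:13][CH:10]=[CH:8]1` is a six-membered carbon ring, a cyclohexadiene, and going round it the atoms run C2, C11, C4, C13, C10, C8 and back to C2. C2-C11 and C10-C8 are drawn double, with C8-C2 the single bond between them, and the fluorine sits on C2. C4 and C13 are the two saturated ring carbons. They are bonded to each other and each carries two hydrogens; H4 on C4 and H13 on C13 are the ones that travel. The partner `[CH2:7]=[CH2:9]` is just C7 and C9 joined by a double bond.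

So the ring hands over two hydrogens, one to each end of that double bond: H4 goes to C7 and H13 goes to C9. The fluorine stays on C2. Nothing joins a ring carbon to C7 or C9 on either side of the arrow, and the ring stays six-membered.

Now the right side. C7-C9 drops to a single bond, which gives ethane, `CC`. The ring has given up its two hydrogens, so C4 and C13 now carry one each, and what is left is fluorobenzene, `Fc1ccccc1`, with all six ring bonds drawn alike. Hydrogen count: two leave the ring, two arrive on the alkene.

What does this transfer cost?

No structure was relaxed in a solvent: each number there rests on single points at the gas-phase geometries and is set against the gas phase; energies are electronic, at B3LYP-D3(BJ)/def2-SVP, the barrier counted from the complex of the two partners; 0.5 kcal/mol or less counts as about the same. The calculation gives this step a barrier of 26.6 kcal/mol in the gas phase. For acetonitrile, the conductor-like model lowers the barrier by 0.1 kcal/mol; SMD lowers it by 0.6 kcal/mol: the first counts as about the same as in the gas phase. For toluene, the conductor-like model leaves the barrier unchanged to the tenth of a kcal/mol; SMD lowers it by 0.6 kcal/mol: the first counts as about the same as in the gas phase. Between the two solvents in the conductor-like model the barrier differs by 0.1 kcal/mol, which counts as about the same. By charge is meant the IAO charge. The named atoms are the ring carbons C2, C11, C4, C13, C10 and C8, the alkene carbons C7 and C9, and the hydrogens H4 and H13, and the bonds that change at them are H4-C7, H13-C9, H4-C4, C13-H13, C7-C9 and the ring bonds C4-C13, C4-C11, C13-C10, C8-C2, C10-C8 and C2-C11. At the transition state the named atoms bear about as much charge, signs aside, as at the reactant end of the path. In every 100 steps computed alike whose named atoms bear about as much charge, signs aside, at the transition state, acetonitrile in the conductor-like model lowers the barrier in 46, raises it in 18 and leaves it about the same in 36: this step belongs to the 36 with about the same barrier; in SMD acetonitrile lowers this step's barrier. On the same geometries the more reliable ωB97M-V/def2-TZVP gives this step a gas-phase barrier of 36.8 kcal/mol.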